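`C[BH-:3](C)[O+:8]=[CH:5]Cc1cccc(C(F)(F)F)c1`

Let us start with what stands on the board. B3 carries two methyl groups and the hydride H3, and it bears a formal negative charge. Its neighbour O8 bears a formal positive charge and is double-bonded to C5. C5 has one hydrogen of its own and a methylene group, and that methylene leads to a benzene ring with a trifluoromethyl group. Written out, the step is `C[BH-:3](C)[O+:8]=[CH:5]Cc1cccc(C(F)(F)F)c1>>C[B:3](C)[O:8][CH2:5]Cc1cccc(C(F)(F)F)c1`. As drawn, from left to right, this step is a hydride shift from boron to carbon in the Lewis adduct of a borane and a carbonyl compound. We can follow the drawing bond by bond: H3-C5 forms, B3-H3 breaks, and C5-O8 drops to a single bond. On the right, both formal charges are gone.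

What should we make of that before any calculation? The forecaster reasoned that the shift would cancel both formal charges at once. That cancellation should be worth a great deal of energy, so it expected a strongly negative reaction energy. The forecaster judged the B3-H3 bond to be relatively weak and the new H3-C5 bond to be strong. It expected a barrier all the same, because H3 would have to swing from B3 over to C5. The forecaster thought the two methyl groups on boron would offer little resistance.

Now we turn to energies: barriers are counted from the reactant at its lowest located minimum; unless something else is named they are given in electronic energy, in the gas phase, at ωB97M-V/def2-TZVP//B3LYP-D3(BJ)/def2-SVP. For the climb itself, the calculation finds a 10.7 kcal/mol barrier in electronic energy above the reactant at its lowest located minimum at ωB97M-V/def2-TZVP//B3LYP-D3(BJ)/def2-SVP in the gas phase. On the height of that saddle point, the blind forecast of 8.0 kcal/mol for the barrier in electronic energy above the reactant at its lowest located minimum at ωB97M-V/def2-TZVP//B3LYP-D3(BJ)/def2-SVP in the gas phase lies 2.7 kcal/mol under the calculated value.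

Let us walk through the other kinds of energy, one at a time. Zero-point energy is the vibrational energy that a molecule keeps even in its lowest vibrational state. Including that term, we arrive at a 9.9 kcal/mol barrier in electronic energy with zero-point energy above the reactant at its lowest located minimum at ωB97M-V/def2-TZVP//B3LYP-D3(BJ)/def2-SVP in the gas phase. Going from electronic energy to electronic energy with zero-point energy at B3LYP-D3(BJ)/def2-SVP in the gas phase moves the barrier, counted from the reactant at its lowest located minimum, by 0.8 kcal/mol, which counts as about the same.

Enthalpy comes next, and here we have a 9.5 kcal/mol barrier in enthalpy above the reactant at its lowest located minimum at ωB97M-V/def2-TZVP//B3LYP-D3(BJ)/def2-SVP in the gas phase. Going from electronic energy to enthalpy at B3LYP-D3(BJ)/def2-SVP in the gas phase lowers the barrier, counted from the reactant at its lowest located minimum, by 1.2 kcal/mol.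

For free energy we take the harmonic treatment first, which gives an 11.2 kcal/mol barrier in free energy (harmonic, 1 atm) above the reactant at its lowest located minimum at ωB97M-V/def2-TZVP//B3LYP-D3(BJ)/def2-SVP in the gas phase. Going from electronic energy to free energy (harmonic, 1 atm) at B3LYP-D3(BJ)/def2-SVP in the gas phase moves the barrier, counted from the reactant at its lowest located minimum, by 0.5 kcal/mol, which counts as about the same. Treating the low modes after Grimme, we reach a 10.7 kcal/mol barrier in free energy (low modes after Grimme, 1 atm) above the reactant at its lowest located minimum at ωB97M-V/def2-TZVP//B3LYP-D3(BJ)/def2-SVP in the gas phase. The standard state is the final thing we change, and the harmonic treatment then gives an 11.2 kcal/mol barrier in free energy (harmonic, 1 M) above the reactant at its lowest located minimum at ωB97M-V/def2-TZVP//B3LYP-D3(BJ)/def2-SVP in the gas phase. The Grimme treatment there gives a 10.7 kcal/mol barrier in free energy (low modes after Grimme, 1 M) above the reactant at its lowest located minimum at ωB97M-V/def2-TZVP//B3LYP-D3(BJ)/def2-SVP in the gas phase.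

Where does the step lead? The path shows a reaction energy in electronic energy between the minima at the two ends of the path at B3LYP-D3(BJ)/def2-SVP in the gas phase that comes to -47.6 kcal/mol. The step carries a reaction energy in electronic energy between the minima at the two ends of the path at ωB97M-V/def2-TZVP//B3LYP-D3(BJ)/def2-SVP in the gas phase that comes to -48.3 kcal/mol. The calculation also has a reaction energy in electronic energy between the separate, relaxed molecules of the two sides at ωB97M-V/def2-TZVP//B3LYP-D3(BJ)/def2-SVP in the gas phase that comes to -48.5 kcal/mol. The blind forecast of -45.0 kcal/mol for the reaction energy in electronic energy between the separate, relaxed molecules of the two sides at ωB97M-V/def2-TZVP//B3LYP-D3(BJ)/def2-SVP in the gas phase lies 3.5 kcal/mol over the calculated value.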